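`O=C(C(F)(F)F)/[CH:1]=[CH:8]/[CH2:5][O:9][CH:7]=[CH2:3]`

A trifluoroacetyl group sits on C1 of the reactant `O=C(C(F)(F)F)/[CH:1]=[CH:8]/[CH2:5][O:9][CH:7]=[CH2:3]`: its ketone carbonyl carbon is bonded to a trifluoromethyl group and to the alkene carbon C1. C1 carries one hydrogen and is doubly bonded to C8, which also carries one hydrogen; this double bond is drawn trans. C8 is bonded to the methylene carbon C5, and C5 to the ether oxygen O9. The other bond of O9 goes to a vinyl group, made up of C7, with one hydrogen, and the methylene end C3. The reacting atoms thus run in an open chain, C1, C8, C5, O9, C7, C3, with a double bond at each end of the chain. C1 is the one atom of the six that bears a group other than hydrogen, and the reactant holds no ring.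

In the reaction, the two ends of the chain join as the C3-C1 bond forms, and the O9-C5 bond breaks. At the transition state the six reacting atoms form a boat-shaped ring. C7-O9 rises to a double bond, and C5-C8 rises to a double bond. C3-C7 drops to a single bond, and C8-C1 drops to a single bond.

The product `O=C(C(F)(F)F)[C@H:1]([CH2:3][CH:7]=[O:9])[CH:8]=[CH2:5]` is again an open chain, now with an aldehyde and a ketone. O9 has become the aldehyde oxygen on C7, and C3 is the methylene carbon between that aldehyde carbon and C1. C5 is the methylene end of a new vinyl group, attached through C8 to C1. The trifluoroacetyl group stays on C1, with its trifluoromethyl group and ketone carbonyl intact. C1 thus carries four different groups, hydrogen among them, and is drawn with one defined configuration.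

This reaction's class has a card, which rests on 54 reactions of our own computing; each is, as drawn, a Claisen-type [3,3]-sigmatropic rearrangement of an allyl vinyl or allyl aryl ether, sulfide or amine, and has a path that joins its two ends; all of them are computed here along the path that passes through a boat-shaped saddle point, start from a 6-substituted allyl vinyl ether, and vary in the (E) group on the end carbon of the allyl part. At ωB97M-V/def2-TZVP//B3LYP-D3(BJ)/def2-SVP in the gas phase, all energies are electronic; a barrier counts from the minimum at the reactant end of the path. On the card the middle eight tenths of the barriers run from 35.6 kcal/mol to 38.0 kcal/mol, around a median of 37.1 kcal/mol. As an estimate for a member left out, the median of the others has a mean absolute error of 0.7 kcal/mol; for 93% of the members it lies within two kcal/mol. The card's estimate for this reaction, made without it, comes to 37.1 kcal/mol. Its calculated barrier is 38.3 kcal/mol. Against the card's middle eight tenths this barrier lies over the span's upper end. At 1.2 kcal/mol too low, the estimate's miss is about as large as the card's mean error of 0.7 kcal/mol. At the saddle point, for C3-C1 eight of ten of the card's reactions have 2.40 Å to 2.48 Å, the card estimates 2.45 Å, and the calculation gives 2.46 Å; for O9-C5 eight of ten of the card's reactions have 1.98 Å to 2.08 Å, the card estimates 2.03 Å, and the calculation gives 2.00 Å. Judged by how far the bond changes have come, the transition state is central.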